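The bonds that have to be made and broken can be read from the drawn step, `CC/[CH:3]=[CH:6]/[CH:1]=[CH2:7].C[C:4](C(=O)C(F)(F)F)=[CH2:9]>>CC[C@H:3]1[CH:6]=[CH:1][CH2:7][CH2:9][C@@:4]1(C)C(=O)C(F)(F)F`. Two new bonds form, C7-C9 and C3-C4, and the product carries a ring of six atoms. No bond is drawn as breaking outright: C7-C1, C6-C3 and C9-C4 each drop to a single bond, and C1-C6 rises to a double bond. The step drawn here, read from left to right, is a Diels-Alder reaction.

The saddle point and the minima on both sides were optimised at B3LYP-D3(BJ)/def2-SVP. At that saddle point the reacting atoms form a ring of six atoms, endo with the trifluoroacetyl group as reference, and the carbonyl group on C4 is s-cis. Every other level discussed here is a single point on those same geometries. How high is the barrier at the level of the optimisation, and what is the reaction energy? How far do both numbers differ at each of the other levels?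

Here the level is B3LYP-D3(BJ)/def2-SVP in the gas phase, energies are told in electronic energy and a barrier is measured from the separated molecules, save where something else is named. The calculation finds a barrier of 6.8 kcal/mol above the separated molecules, in electronic energy at B3LYP-D3(BJ)/def2-SVP in the gas phase. For the whole step it has a -39.6 kcal/mol reaction energy between the separate, relaxed molecules of the two sides, in electronic energy at B3LYP-D3(BJ)/def2-SVP in the gas phase.

The first of the other levels keeps the basis set of the optimisation and takes another functional. On those geometries it gives a barrier of 5.6 kcal/mol above the separated molecules, in electronic energy at PBE0-D3(BJ)/def2-SVP//B3LYP-D3(BJ)/def2-SVP in the gas phase. For the whole step, it has a -49.4 kcal/mol reaction energy between the separate, relaxed molecules of the two sides, in electronic energy at PBE0-D3(BJ)/def2-SVP//B3LYP-D3(BJ)/def2-SVP in the gas phase. Going from B3LYP-D3(BJ)/def2-SVP to PBE0-D3(BJ)/def2-SVP//B3LYP-D3(BJ)/def2-SVP, in electronic energy in the gas phase, lowers the barrier, counted from the separated molecules, by 1.2 kcal/mol.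

A second basis set comes next, with that same functional. On those geometries the calculation now yields a barrier of 9.5 kcal/mol above the separated molecules, in electronic energy at PBE0-D3(BJ)/def2-TZVP//B3LYP-D3(BJ)/def2-SVP in the gas phase. Across the whole step it comes to a -42.1 kcal/mol reaction energy between the separate, relaxed molecules of the two sides, in electronic energy at PBE0-D3(BJ)/def2-TZVP//B3LYP-D3(BJ)/def2-SVP in the gas phase. Going from B3LYP-D3(BJ)/def2-SVP to PBE0-D3(BJ)/def2-TZVP//B3LYP-D3(BJ)/def2-SVP, in electronic energy in the gas phase, raises the barrier, counted from the separated molecules, by 2.7 kcal/mol.

One further functional remains, taken in that second basis set. On the same geometries the calculation returns a barrier of 14.9 kcal/mol above the separated molecules, in electronic energy at ωB97M-V/def2-TZVP//B3LYP-D3(BJ)/def2-SVP in the gas phase. The whole step carries a -41.7 kcal/mol reaction energy between the separate, relaxed molecules of the two sides, in electronic energy at ωB97M-V/def2-TZVP//B3LYP-D3(BJ)/def2-SVP in the gas phase. Going from B3LYP-D3(BJ)/def2-SVP to ωB97M-V/def2-TZVP//B3LYP-D3(BJ)/def2-SVP, in electronic energy in the gas phase, raises the barrier, counted from the separated molecules, by 8.1 kcal/mol.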